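Let us start with what the forecaster could see, and what not. On the board it had the reactant `[CH2:9]=[C:4](C#N)[CH2:1][O:3][C:8](=[CH2:5])OC`, the product `C=C(C#N)CCC(=O)OC`, the list of bonds that change, and the word that the six reacting atoms close up as a boat. It had no energy, no length, no bond order from any calculation.

We can read the same drawing ourselves. C8 carries a methoxy group, the oxygen O3 and a terminal methylene, C5. O3 is tied to the methylene C1, C1 to C4, and C4 bears the cyano group and the other terminal methylene, C9. In the step C5-C9 forms and O3-C1 breaks. Around them, C8-O3 rises to a double bond, C1-C4 rises to a double bond, C5-C8 drops to a single bond, and C4-C9 drops to a single bond. What comes out is a methyl ester, with the cyano group still on C4.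

Now the reasoning from the structures alone. The forecaster reasoned that the methoxy group on C8 would enrich C5 in electrons and would stabilise the ester carbonyl that forms. It expected this to bring the barrier down from that of an unsubstituted parent and to make the step exothermic. The cyano group on C4 was thought to help the carbon-oxygen bond to break and, mistakenly, to add driving force by conjugating with the new double bond; it is already conjugated with the C4-C9 double bond in the reactant, so it gains no conjugation. The boat should cost something over a chair, in the forecaster's view, through eclipsing and poorer overlap between the two fragments. From these opposing effects the forecaster inferred its value for the barrier. The forecaster argued that an exothermic step with an electron-rich attacking carbon would reach its transition state before the midpoint. The forming carbon-carbon bond should then still be long, and the breaking carbon-oxygen bond should be only moderately stretched.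

So much for the forecast; we turn to the optimised saddle point and take the geometry bond by bond. For the forming bond the calculation finds C5-C9 measuring 2.20 Å at the transition state, on its way to C5-C9 measuring 1.54 Å at the product end of the path. On that distance, the blind forecast of 2.35 Å for C5-C9 at the transition state is 0.15 Å longer than the calculated value and counts as a hit. The bond that breaks starts with O3-C1 measuring 1.41 Å at the reactant end of the path, and the saddle point has O3-C1 measuring 1.63 Å at the transition state. The forecast of 1.95 Å for O3-C1 is 0.32 Å longer than the calculated value.

How far have the bonds come electronically? A word on definitions before we answer: the charges are IAO charges and the bond orders are of Wiberg's kind, in the IAO basis, at B3LYP-D3(BJ)/def2-SVP. At the saddle point we find a bond order of 0.41 for C5-C9 at the transition state and a bond order of 0.66 for O3-C1. The four bonds around them show a bond order of 1.25 for C8-O3, a bond order of 1.18 for C1-C4 and a bond order of 1.39 for C5-C8, and then a bond order of 1.42 for C4-C9. Expressed as progress, C5-C9 has covered 41% of the way to its product bond order, and O3-C1 has covered 31% of the way to its product bond order. In the computed structure, on average the two forming and breaking bonds stand at 36% of their change in bond order. As for where the saddle point lies on the path, the blind forecast that the transition state would be early holds: the transition state is early. We also note that along the path the bonds change in one stage.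

That leaves the energies, and for those we fix the convention: the level is ωB97M-V/def2-TZVP//B3LYP-D3(BJ)/def2-SVP in the gas phase and the energies are given in free energy (low modes after Grimme, 1 atm), unless something else is named; a barrier is counted from the reactant at its lowest located minimum. The product side comes out with a -38.8 kcal/mol reaction energy in free energy (low modes after Grimme, 1 atm) between the separate, relaxed molecules of the two sides at ωB97M-V/def2-TZVP//B3LYP-D3(BJ)/def2-SVP in the gas phase. For the climb, the geometry's own functional yields an 18.2 kcal/mol barrier in free energy (low modes after Grimme, 1 atm) above the reactant at its lowest located minimum at B3LYP-D3(BJ)/def2-SVP in the gas phase. A second functional on the same geometry yields a 23.6 kcal/mol barrier in free energy (low modes after Grimme, 1 atm) above the reactant at its lowest located minimum at M06-2X/def2-TZVP//B3LYP-D3(BJ)/def2-SVP in the gas phase. The reference calculation arrives at a 22.7 kcal/mol barrier in free energy (low modes after Grimme, 1 atm) above the reactant at its lowest located minimum at ωB97M-V/def2-TZVP//B3LYP-D3(BJ)/def2-SVP in the gas phase. Against this value, the blind forecast of 28.0 kcal/mol for the barrier in free energy (low modes after Grimme, 1 atm) above the reactant at its lowest located minimum at ωB97M-V/def2-TZVP//B3LYP-D3(BJ)/def2-SVP in the gas phase lies 5.3 kcal/mol over the calculated value.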